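`O=[C:9](O)[CH2:7][C:8](C(O)O)=[O:6]`

A ring of four reacting atoms, C7, C8, O6 and C9, stands at the saddle point of this step: `O=[C:9](O)[CH2:7][C:8](C(O)O)=[O:6]>>O=[C:9](O)[O:6][C:8](C(O)O)=[CH2:7]`. What changes in this step is this: a carbon-oxygen bond forms, a carbon-carbon bond breaks, a carbon-carbon single bond becomes a double bond and a carbon-oxygen double bond becomes a single bond; the class of this step holds steps that start from one molecule, taken from two public data sets and computed anew, that share one pattern of such changes with it. For the class it counts which bonds change and which of them share an atom, nothing else in the molecule; no member has more than 10 non-hydrogen atoms. The reactant is an open chain of four carbon atoms with a carboxylic acid group at one end and a dihydroxymethyl group at the other. C9 is the acid carbon: it bears a doubly bonded oxygen and a hydroxyl group, and it is bonded to C7. C7 is a methylene carbon with two hydrogens, placed between C9 and the ketone carbon C8. C8 carries the ketone oxygen O6 and the dihydroxymethyl group, whose carbon holds two hydroxyl groups and one hydrogen. In this step C7-C9 breaks and C9-O6 forms, while C7-C8 rises to a double bond and C8-O6 drops to a single bond. In the product O6 bridges C8 and C9, C9 bears three oxygen atoms as the carbon of a carbonic acid monoester, and C7 stands as a terminal methylene group doubly bonded to C8. In this class one molecule passes through the saddle point; its barriers here are measured from the minimum at the reactant end of the path, at B3LYP-D3(BJ)/def2-SVP, gas phase, on that level's own geometries and harmonic frequencies. The energy that vibrations keep at absolute zero, the zero-point energy, differs between starting point and saddle point: that difference is added to the electronic barrier. -2.2 kcal/mol: that is the correction of this step, whose barrier is 66.9 kcal/mol in electronic energy and 64.7 kcal/mol with zero-point energy. 244 steps counted for the class: a median correction of -2.4 kcal/mol, four in five between -3.3 kcal/mol and -1.3 kcal/mol; this step's correction lies inside that range. With 2.4 kcal/mol taken off, the electronic barrier met the barrier with zero-point energy within 1.1 kcal/mol in at least four of five counted steps; the same serves for a further step of the class. Applied here the rule yields 64.5 kcal/mol, the calculation 64.7 kcal/mol; that leaves 0.2 kcal/mol, which is inside the margin.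

How often such an estimate holds was counted on some computed cases of the class; for further cases it may hold less often.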